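`O=[N+]([O-])/[CH:7]=[CH:9]/[CH:8]=[CH2:1].COC(=O)[CH:6]=[CH2:2]`

Let us start with the bonds. C1-C6 forms and C7-C2 forms, and these are the two new bonds of the step. Within the nitro-bearing partner `O=[N+]([O-])/[CH:7]=[CH:9]/[CH:8]=[CH2:1]`, C1-C8 drops to a single bond, C9-C7 drops to a single bond, and C8-C9 rises to a double bond. Within the acrylate `COC(=O)[CH:6]=[CH2:2]`, C6-C2 drops to a single bond. What we get is `COC(=O)[C@@H:6]1[CH2:1][CH:8]=[CH:9][C@H:7]([N+](=O)[O-])[CH2:2]1`, a cyclohexene as drawn, with the nitro group on C7 and the ester group on C6.

Now the shape at the top of the path. At the saddle point the reacting atoms form a ring of six atoms, the arrangement is endo, and the four-carbon partner is s-cis. This saddle point and the minima on both sides of it were optimised at B3LYP-D3(BJ)/def2-SVP in the gas phase. Each of the other levels we have on the board is a single point on those same structures.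

So we write our questions next to the drawing. How high is the barrier of this step? And how far does that number differ when we keep the structures and exchange the level?

We fix our convention here: energies are given in electronic energy at B3LYP-D3(BJ)/def2-SVP in the gas phase, unless something else is named, and a barrier is counted from the separated molecules.

We take the shifts ahead of the barriers themselves, and we go through the levels one name at a time. For the level that keeps the name of the geometry's own functional, the calculation finds that, set against B3LYP-D3(BJ)/def2-SVP, B3LYP/6-31G(d)//B3LYP-D3(BJ)/def2-SVP raises the barrier, counted from the separated molecules, by 10.7 kcal/mol, both in electronic energy in the gas phase (this shift includes the effect of dropping the dispersion correction). Turning to the remaining level on the board, we note that, set against B3LYP-D3(BJ)/def2-SVP, M06-2X/6-31G(d)//B3LYP-D3(BJ)/def2-SVP raises the barrier, counted from the separated molecules, by 2.3 kcal/mol, both in electronic energy in the gas phase.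

With the shifts written down, we fill in the barriers of this one saddle point in that order of levels: with the saddle point and the minima on both sides kept as optimised at B3LYP-D3(BJ)/def2-SVP, the barrier in electronic energy above the separated molecules in the gas phase comes to 9.5 kcal/mol at B3LYP-D3(BJ)/def2-SVP, 20.2 kcal/mol at B3LYP/6-31G(d) and 11.8 kcal/mol at M06-2X/6-31G(d).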